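`C=[C:6](O)/[C:4](=[N:7]\N)[NH2:5]`

Let us start with the bonds. C6-N7 forms and C4-C6 breaks, and that is the whole of what the drawing asks for in bond making and bond breaking. Here is the step with its labels: `C=[C:6](O)/[C:4](=[N:7]\N)[NH2:5]>>C=[C:6](O)[N:7](N)[C-:4]=[NH2+:5]`.

In the reactant `C=[C:6](O)/[C:4](=[N:7]\N)[NH2:5]`, C6 is the carbon that carries the hydroxyl group and the terminal methylene end. It is bonded to C4, and C4 holds the amino nitrogen N5 and is doubly bonded to N7, which bears a further amino group. In the product `C=[C:6](O)[N:7](N)[C-:4]=[NH2+:5]`, that same C6 sits on N7. C4 is left with two neighbours, N7 and N5, and is drawn with a negative formal charge, while N5 is drawn with a positive one. So the carbon group walks from C4 to the atom next door. At the saddle point C4, C6 and N7 form a three-membered ring, and N5 stands outside it.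

The saddle point and the minima on both sides of it are optimised at B3LYP-D3(BJ)/def2-SVP. Every other level we have is a single point on those structures. What is open, then? How high is the barrier for this shift of C6? And how much does the number depend on the level we quote it at?

Before any energy goes on the board, we fix the convention: the level is B3LYP-D3(BJ)/def2-SVP in the gas phase and the energies are given in electronic energy, unless something else is named; a barrier is counted from the minimum at the reactant end of the path.

We take the shifts before the barriers, and we keep the basis set for the opening comparison. In the calculation, going from B3LYP-D3(BJ)/def2-SVP to B3LYP/def2-SVP//B3LYP-D3(BJ)/def2-SVP, in electronic energy in the gas phase, moves the barrier, counted from the minimum at the reactant end of the path, by 0.3 kcal/mol, which counts as about the same. Then we change both things in the name of the level, and we find that going from B3LYP-D3(BJ)/def2-SVP to ωB97M-V/def2-TZVP//B3LYP-D3(BJ)/def2-SVP, in electronic energy in the gas phase, lowers the barrier, counted from the minimum at the reactant end of the path, by 2.0 kcal/mol.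

Now we write the barriers themselves under the arrow, in the same order of levels. Computed for this saddle point, the barrier in electronic energy above the minimum at the reactant end of the path in the gas phase, always with the saddle point and the minima on both sides as optimised at B3LYP-D3(BJ)/def2-SVP, comes to 82.2 kcal/mol at B3LYP-D3(BJ)/def2-SVP, 81.9 kcal/mol at B3LYP/def2-SVP and 80.1 kcal/mol at ωB97M-V/def2-TZVP.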